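`CCC/[C:8](C)=[S+:6]/[O-:7].FC(F)(F)[C:9]#[CH:5]>>CCC[C@@:8]1(C)[S:6][O:7][CH:5]=[C:9]1C(F)(F)F` is the trifluoromethyl member, and `CCC/[C:8](C)=[S+:6]/[O-:7].FC(F)[C:9]#[CH:5]>>CCC[C@:8]1(C)[S:6][O:7][CH:5]=[C:9]1C(F)F` is the difluoromethyl member.

Read from left to right, both reactions drawn here are of one class: each is a 1,3-dipolar cycloaddition of a sulfine (a thiocarbonyl oxide) to an alkyne.

The trifluoromethyl member and the difluoromethyl member start from the same sulfine. Its carbon, C8, carries a methyl and a propyl group and is double-bonded to S6, and S6 holds O7; the drawing puts a positive charge on S6 and a negative charge on O7. The partner in each is a terminal alkyne: C5 carries the hydrogen, C9 carries the fluorinated group, and the two are joined by a triple bond. Both members share the same bond changes. Two new bonds form, C8-C9 and O7-C5. Nothing breaks outright in the drawing: C8-S6 drops to a single bond, and C9-C5 drops to a double bond. The one thing changed is the group on C9: the trifluoromethyl member has a carbon with three fluorines there, the difluoromethyl member a carbon with two fluorines and a hydrogen. That group sits directly on a reacting atom, the one that takes on the new bond to C8, and its own carbon makes and breaks nothing. Each product is a neutral ring of five atoms, running C8, S6, O7, C5, C9, with the methyl and propyl groups on C8 and the changed group on C9.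

For either member a barrier is the height above the separated molecules; one set of geometries, from B3LYP-D3(BJ)/def2-SVP, serves both levels; every barrier below is an electronic energy in the gas phase; a gap is called only where it is larger than 1.0 kcal/mol.

The trifluoromethyl member comes to a barrier of 9.0 kcal/mol at B3LYP-D3(BJ)/def2-SVP, the difluoromethyl member to one of 10.6 kcal/mol; the gap is 1.6 kcal/mol, and the lower barrier is the trifluoromethyl member's.

At ωB97M-V/def2-TZVP the calculation gives 19.5 kcal/mol for the trifluoromethyl member and 21.5 kcal/mol for the difluoromethyl member, a gap of 2.0 kcal/mol with the trifluoromethyl member as the lower.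

The barriers move by +10.5 kcal/mol for the trifluoromethyl member and by +10.9 kcal/mol for the difluoromethyl member between B3LYP-D3(BJ)/def2-SVP and ωB97M-V/def2-TZVP; the difluoromethyl member's barrier less the trifluoromethyl member's makes a gap of +1.6 kcal/mol before the change and of +2.0 kcal/mol after, a move of 0.4 kcal/mol.

Taking the counted pairs of the class together, 562 pairs of 457 reactions, a gap moves by 0.5 kcal/mol in the median where a barrier moves by 10.3 kcal/mol (sizes alone), and by 1.1 kcal/mol or less in eight pairs of ten; where the gap is called at B3LYP-D3(BJ)/def2-SVP, in 276 pairs, the order holds at ωB97M-V/def2-TZVP in 214, turns in none and is too close to call in 62; the count takes in this pair too.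

Turning to a further pair of the class, the gap at B3LYP-D3(BJ)/def2-SVP stands for the gap at ωB97M-V/def2-TZVP, give or take 1.1 kcal/mol in eight cases of ten; a single barrier is another matter: its median move, 10.3 kcal/mol, is at least twice the gap's, 0.5 kcal/mol; how true either level is lies outside these numbers.

For this pair the gap's move is 0.4 kcal/mol: within the 1.1 kcal/mol that covers eight cases of ten; the pair's order holds: the trifluoromethyl member has the lower barrier at B3LYP-D3(BJ)/def2-SVP and at ωB97M-V/def2-TZVP.

How often such an estimate holds was counted on some computed cases of the class; for further cases it may hold less often.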